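How far along its path does the saddle point of this step lie, and where does that stand among the steps of its class?

Let us go slowly and start at the reactant end of the path, before any bond has started to change. Two separate molecules stand there, and the reaction as drawn is `Br[C:1]#[N+:4][O-:9].CC(=O)/[CH:5]=[CH:7]/C(F)(F)F>>CC(=O)[C@@H:5]1[O:9][N:4]=[C:1](Br)[C@H:7]1C(F)(F)F`. As drawn, from left to right, this step is a 1,3-dipolar cycloaddition of a nitrile oxide to an alkene.

Take the nitrile oxide on its own first: `Br[C:1]#[N+:4][O-:9]`. It is a chain of carbon, nitrogen and oxygen with a bromine on the carbon end. C1 carries that bromine and is joined to N4 by a triple bond. N4 carries a formal plus charge and is joined to O9, which carries a formal minus charge.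

Now look at the alkene: `CC(=O)/[CH:5]=[CH:7]/C(F)(F)F`. C5 and C7 are joined by a double bond, and each of them bears one hydrogen. C5 carries an acetyl group, whose carbonyl carbon stands right next to it. C7 carries a trifluoromethyl group. The double bond is drawn trans, with these two groups on opposite sides.

Next, read across to the product: `CC(=O)[C@@H:5]1[O:9][N:4]=[C:1](Br)[C@H:7]1C(F)(F)F`. Two new bonds appear. C1-C7 forms between the carbon of the nitrile oxide and the alkene carbon with the trifluoromethyl group. O9-C5 forms between the oxygen of the nitrile oxide and the alkene carbon with the acetyl group. Nothing is drawn as breaking. C7-C5 drops to a single bond. C1-N4, triple in the reactant, is drawn as a double bond in the product. The formal charges on N4 and O9 are gone from the drawing, and O9 is still bonded to N4.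

In the product, O9, N4, C1, C7 and C5 make up a ring of five atoms. The bromine is still on C1, the acetyl group on C5 and the trifluoromethyl group on C7, and C5 and C7 each keep their hydrogen.

Between the two ends lies the saddle point. There the reacting atoms form a ring of five atoms, and the carbonyl of the acetyl group is s-cis to the reacting C7-C5 double bond. How far have C1-C7 and O9-C5 come at that point?

Counted from the complex of the two partners, the energies are electronic, at B3LYP-D3(BJ)/def2-SVP in the gas phase; how far a bond has come is measured by the share made of its change in Wiberg bond order from end to end of the path. This step's barrier is 9.4 kcal/mol and its reaction energy -41.4 kcal/mol. The saddle point has C1-C7 at 2.24 Å (bond order 0.27) and O9-C5 at 2.35 Å (bond order 0.19). 24%: so far, on the mean, the two forming bonds have come at the saddle point; over 1,461 steps of the class, computed alike, the median is 26%, and the middle eight tenths run from 21% to 31%: this step lies inside that span. Of these steps the half with a reaction energy of -34.6 kcal/mol or under has its saddle points at a median of 24%, the other half at 29%: in this class the bonds have come less far at the saddle points of the more downhill steps; this step is of the more downhill half. Its class beside two others computed alike, in the order of their median reaction energies; each gives that median and the median of how far the bonds have come at the saddle points: this step's class, 1,461 steps: -34.6 kcal/mol, 26%; a transfer of two hydrogens from an amine borane to a carbonyl group, 97 steps: -15.3 kcal/mol, 38%; a cheletropic loss of carbon monoxide from a cyclic ketone to a diene, 333 steps: +28.4 kcal/mol, 58%. A next step of this step's class has 5 points to allow for around the class's median: eight of ten or more of its steps keep within that; less far the more downhill that next step is. For steps of this kind the more reliable ωB97M-V/def2-TZVP puts the reaction energy about 10 kcal/mol lower than B3LYP-D3(BJ)/def2-SVP does, which would make it about -51 kcal/mol for this step. At ωB97M-V/def2-TZVP the median reaction energy for this step's class would be about -45 kcal/mol in place of -34.6 kcal/mol.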